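How high is the barrier of this step, `C/[CH:9]=[CH:8]/[C:2](=[O:5])[NH2:3]>>C[C@H:9]([CH:8]=[C:2]=[O:5])[NH2:3]`, at each of two levels of calculation, where does it stand among its class, and what do I allow for on a next step of that class?

Start with the bonds that have to be made and broken in this step: N3-C9 is the new bond, and C2-N3 breaks. By its class are meant the steps of two public data sets, computed anew, that share its pattern of bonds formed, broken and changed in order between the same elements.

Now the molecules. The reactant is a primary amide, drawn with a trans double bond between C8 and C9. C9 carries a methyl group and a hydrogen. C8 carries a hydrogen and is joined to C2. C2 is the carbonyl carbon: it bears O5 through a double bond and N3 as an amino group with two hydrogens. The structures on both sides are neutral, with no formal charge on any atom, and they are isomers. Every hydrogen stays on the atom that holds it in the reactant.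

N3 passes from C2 to C9, the two carbons that flank C8. C8-C9 drops to a single bond. C2-C8 rises to a double bond. The product is a ketene: C2 now has a double bond to C8 beside the one to O5, and C9, a stereocentre as drawn, bears the methyl group, a hydrogen, the amino group and C8. At the saddle point four of the five labelled atoms, N3, C2, C8 and C9, form a ring, and the bond C2-O5 lies outside it.

Both barriers are electronic energies in the gas phase, counted from the minimum at the reactant end of the path, on geometries from B3LYP-D3(BJ)/def2-SVP. Between M06-2X/def2-TZVP and ωB97M-V/def2-TZVP this step's barrier moves by -1.6 kcal/mol: from 62.2 kcal/mol to 60.6 kcal/mol. The class's own record, 181 steps computed alike: a median move of -1.5 kcal/mol, eight of ten from -2.2 kcal/mol to -0.9 kcal/mol: this step lies inside that span. In eight of ten or more of these steps the class's median, added to the barrier at M06-2X/def2-TZVP, gave the barrier at ωB97M-V/def2-TZVP to within 0.7 kcal/mol: on a next step of the class computed alike allow for that much. On this step itself 62.2 kcal/mol with the median added gives 60.7 kcal/mol, 0.1 kcal/mol from the 60.6 kcal/mol at ωB97M-V/def2-TZVP: within that allowance; with nothing added the two barriers lie 1.6 kcal/mol apart; this step is itself among the 181 steps counted.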